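`O=[C:4]=[CH:3]Br.COC(=O)[CH:7]=[O:6]`

On the left, a bromine sits on C3 of the ketene `O=[C:4]=[CH:3]Br`, right beside its carbonyl carbon C4, and a methyl ester group sits directly on C7 of the aldehyde `COC(=O)[CH:7]=[O:6]`, whose carbonyl oxygen is O6. On the right stands `COC(=O)[C@@H:7]1[C@@H:3](Br)[C:4](=O)[O:6]1`, one molecule that holds every atom of the two starting materials. As drawn, from left to right, this step is a [2+2] cycloaddition of a ketene with a carbonyl compound to a beta-lactone. Anyone planning this step from the drawing looks at the two double bonds that face each other, C3-C4 in the ketene and C7-O6 in the aldehyde. Two bonds are new on the product side. C3-C7 forms between the bromine-bearing carbon of the ketene and the aldehyde carbon. C4-O6 forms between the ketene's carbonyl carbon and the aldehyde oxygen. C3-C4 drops to a single bond, and C7-O6 drops to a single bond as well. Nothing is split off from either molecule as a by-product. The drawn product has a four-membered ring. The bromine and the ester group stand on neighbouring ring carbons, joined by the new C3-C7 bond. Both C3 and C7 are stereocentres in the product, each drawn with a set configuration, whereas the starting materials have no stereocentre at all.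

Throughout this class two molecules become one; a single level serves throughout, B3LYP-D3(BJ)/def2-SVP in the gas phase, for geometries and harmonic frequencies too; each reaction energy is the difference between the separate, relaxed molecules of the two sides: what the product side has, less what the reactant side has. This step has an electronic reaction energy of -38.4 kcal/mol; with zero-point energy it stands at -33.9 kcal/mol: a correction of +4.5 kcal/mol. Joining two molecules into one turns part of their free motion into vibrations; each vibration holds zero-point energy even at absolute zero, and the product side carries more of that energy. Whatever the class, over 22,029 computed steps in which two molecules become one, the largest with 28 non-hydrogen atoms, the corrections have their median at +4.5 kcal/mol; +3.4 kcal/mol to +5.6 kcal/mol holds four in five; for a similar step of a class not counted here: add 4.5 kcal/mol to its electronic reaction energy; margin 1.1 kcal/mol. That margin comes from the classes counted, most of them cycloadditions, and holds less often outside them. Counting this class alone, 383 steps give a median correction of +4.8 kcal/mol, four in five between +4.2 kcal/mol and +5.2 kcal/mol; this step's own correction lies inside that range. With the class known, add 4.8 kcal/mol to a further step's electronic reaction energy to get the one with zero-point energy, with a margin of 0.6 kcal/mol, that range's farthest reach from its median; such a margin covers the correction alone and says nothing of how accurate either reaction energy is. For this step the coarser estimate, -33.9 kcal/mol, meets the computed value to the tenth. Worked with the class's median, -38.4 kcal/mol plus 4.8 kcal/mol comes to -33.6 kcal/mol, 0.3 kcal/mol from the computed -33.9 kcal/mol, inside the class's margin of 0.6 kcal/mol; on this step the rule by the count of molecules is the closer of the two.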